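`Cl/[CH:6]=[CH:7]/[CH:3]=[CH2:8].COC(=O)[C:4](F)=[CH2:5]`

Notes to self on this series. One position varies, the group on C4, and four groups are tried there: fluoro, bromo, hydroxymethyl and chloro. Everything else stays fixed. C4 carries the ester group in every member, and the diene is always `C=C/C=C/Cl`. The fluoro member's partner is `C=C(F)C(=O)OC`, the bromo member's is `C=C(Br)C(=O)OC`, the hydroxymethyl member's is `C=C(CO)C(=O)OC` and the chloro member's is `C=C(Cl)C(=O)OC`.

The fluoro reaction with its labels is `Cl/[CH:6]=[CH:7]/[CH:3]=[CH2:8].COC(=O)[C:4](F)=[CH2:5]>>COC(=O)[C@@:4]1(F)[CH2:8][CH:3]=[CH:7][C@@H:6](Cl)[CH2:5]1`, and the other three carry the same numbers on the reacting atoms. In the diene, C6 bears the chlorine and C8 is the methylene end. In the partner, C5 is the methylene end and C4 is the carbon with the two substituents. Two bonds form, C8-C4 and C6-C5, and none break. C8-C3, C7-C6 and C4-C5 each drop to a single bond, and C3-C7 rises to a double bond. At the transition state the reacting atoms form a ring of six atoms. Walking round the product ring: C4, C8, C3, C7, C6, C5, and back to C4, with the one remaining double bond between C3 and C7. C4 ends up with no hydrogen on it: its four neighbours are the ester carbon, the varied group, C5 and C8.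

What differs, then, sits directly on a reacting atom. The varied group is attached to C4, one end of the new bond to C8, and it stands one bond away from C5, the carbon that joins C6. Grouping by what is drawn: three members bind a halogen atom at position 4, and the hydroxymethyl member binds a carbon there, which in turn carries the hydroxyl oxygen. The chlorine on C6 is common to all four and plays no part in the grouping.

Open questions. How high is the barrier for each group? Do the three halogen members sit together, with the hydroxymethyl member apart? Which other quantity changes from member to member along with the barrier? And how far has each new bond come at the saddle point?

Convention for everything below: energies are given in electronic energy at ωB97M-V/def2-TZVP//B3LYP-D3(BJ)/def2-SVP in the gas phase, unless something else is named, and a barrier is counted from the separated molecules.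

Take two of the halogen members side by side: the barrier in electronic energy above the separated molecules at ωB97M-V/def2-TZVP//B3LYP-D3(BJ)/def2-SVP in the gas phase for the bromo member, 17.3 kcal/mol, is lower than that for the fluoro member, 19.2 kcal/mol. Then the hydroxymethyl group beside the remaining halogen: the barrier in electronic energy above the separated molecules at ωB97M-V/def2-TZVP//B3LYP-D3(BJ)/def2-SVP in the gas phase for the hydroxymethyl member, 18.6 kcal/mol, and that for the chloro member, 17.8 kcal/mol, are about the same. Across all four members the calculation has a range of 1.9 kcal/mol between the lowest and the highest value of the barrier in electronic energy above the separated molecules at ωB97M-V/def2-TZVP//B3LYP-D3(BJ)/def2-SVP in the gas phase in the series.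

Now the other quantities, one at a time, starting with the reaction energy. In rising order of the reaction energy in electronic energy between the separate, relaxed molecules of the two sides at ωB97M-V/def2-TZVP//B3LYP-D3(BJ)/def2-SVP in the gas phase: the bromo member, -50.0 kcal/mol, and the chloro member, -49.3 kcal/mol, and the fluoro member, -49.3 kcal/mol, about the same; the hydroxymethyl member, -47.7 kcal/mol.

Next, the geometry of the saddle point. C8-C4 is the new bond that touches the carbon bearing the varied group, so it gets looked at on its own. In rising order of the length of C8-C4 at the transition state: the fluoro member, 2.36 Å; the bromo member, 2.42 Å, and the chloro member, 2.42 Å, and the hydroxymethyl member, 2.43 Å, about the same.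

The other new bond, C6-C5, links the chlorine-bearing carbon to the methylene end of the partner. The optimised structures have C6-C5 at 2.13 Å at the transition state of the fluoro member and C6-C5 at 2.09 Å at the transition state of the bromo member. The remaining two come out with C6-C5 at 2.11 Å at the transition state of the hydroxymethyl member and C6-C5 at 2.09 Å at the transition state of the chloro member.

A length says nothing directly on how much of a bond's change has happened, and for that I need bond orders. Here the bond orders are of Wiberg's kind, in the IAO basis, at B3LYP-D3(BJ)/def2-SVP. How far along the path is the saddle point? The transition state is early in all four members.

Now each new bond, member by member, in the same order as the groups above. C8-C4 has made 27% of its change in bond order at the transition state of the fluoro member, and C6-C5 has made 41% of its change in bond order. On to the bromo group: C8-C4 has made 26% of its change in bond order at the transition state of the bromo member, and C6-C5 has made 44% of its change in bond order. Put as a comparison of the two bonds, at the transition state of the bromo member, C8-C4 is less advanced than C6-C5. The one group with carbon at position 4 comes next: C8-C4 has made 27% of its change in bond order at the transition state of the hydroxymethyl member, and C6-C5 has made 42% of its change in bond order. Last the chloro group: C8-C4 has made 26% of its change in bond order at the transition state of the chloro member, and C6-C5 has made 44% of its change in bond order. Comparing its two bonds, at the transition state of the chloro member, C6-C5 is further along than C8-C4.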